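Look at this reaction with me: `[Cl:9][C:7][Cl:2].CCOC(=O)[C:3]#[CH:1]>>CCOC(=O)[C:3]1=[CH:1][C@@:7]1([Cl:9])[Cl:2]`. What sits on the reacting atoms? On the left you have two molecules. One is dichlorocarbene, whose carbon C7 carries Cl9 and Cl2. The other is ethyl propiolate, with a triple bond between C1 and C3: C1 is the end of the chain and bears one hydrogen, and C3 bears the ethyl ester group through that group's carbonyl carbon. As drawn, from left to right, this step is an addition of a singlet carbene to an alkyne (a cyclopropene forms).

What do you have on the right? You have one molecule, a dichlorocyclopropene that carries an ethyl ester group. Its ring has three carbons. Which bonds are new? C7-C1 forms and C7-C3 forms, and both of these new bonds start from the carbene carbon. Which bonds are gone? None breaks as drawn. C1-C3, a triple bond on the left, is a double bond on the right. And what do you find at the reacting atoms now? C7 has four bonded neighbours, C1, C3, Cl9 and Cl2, and the ester group stands on C3, one end of the ring double bond.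

One set of geometries, optimised at B3LYP-D3(BJ)/def2-SVP, serves both levels; all energies are electronic energies in the gas phase; a reaction energy is the difference between the separate, relaxed molecules of the two sides. The reaction energy of this step is -65.5 kcal/mol at B3LYP/def2-SVP, -70.4 kcal/mol at B3LYP-D3(BJ)/def2-SVP; the shift is -4.9 kcal/mol. Among the 239 steps counted for this class, the shift has a median of -4.7 kcal/mol, eight of ten from -7.8 kcal/mol to -3.3 kcal/mol; this step is among those counted and lies inside that span. As to a further step of the class, take 4.7 kcal/mol off the value at B3LYP/def2-SVP, and the result estimates its reaction energy at B3LYP-D3(BJ)/def2-SVP, usually to within 3.1 kcal/mol, that span's farthest reach from its median; what the margin covers is the shift's spread among the counted steps, not the error of either level. Applied to this step, the rule turns -65.5 kcal/mol into -70.2 kcal/mol (less 4.7 kcal/mol); the value computed at B3LYP-D3(BJ)/def2-SVP is -70.4 kcal/mol, 0.2 kcal/mol away, inside the margin.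

How often such an estimate holds was counted on some computed cases of the class; for further cases it may hold less often.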